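The forecaster in this case saw the structures, the bonds that change, the level of theory, the medium and the question put to it, and it saw no number of the calculation. The step as drawn is `O=[C:4]([CH:7]=[N+:2]=[N-:6])[CH2:8]Cc1c(F)c(F)c(F)c(F)c1F>>[N:6]#[N:2].O=[C:4]=[CH:7][CH2:8]Cc1c(F)c(F)c(F)c(F)c1F`. As drawn, from left to right, this step is a Wolff rearrangement.

On the left, C7 bears the diazo group through N2 and N6 and is bound to the carbonyl carbon C4. C4 also carries the methylene carbon C8, which begins a two-carbon chain to a pentafluorophenyl ring. On the right stand dinitrogen and a ketene in which C8 is bound to C7. Read from the drawing, C8-C7 forms, while C8-C4 and C7-N2 break. C4-C7 rises to a double bond, and N2-N6 rises to a triple bond.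

The forecaster reasoned that the loss of dinitrogen would be the driving event of the step. It expected the carbon-nitrogen bond at C7 to be stretched beyond a normal single bond at the transition state, though not yet gone. The forecaster judged that the shift of C8 would be easy once the nitrogen was leaving. It expected the new C8-C7 contact to be still long at the transition state. The forecaster reasoned that coupling the shift to the loss of dinitrogen would avoid a free carbene. It argued that the barrier should reflect that coupled path and the entropic gain of the loosening nitrogen. The forecaster pictured a transition state roughly midway between reactant and product overall.

The first question is how high the step climbs. Barriers are counted from the minimum at the reactant end of the path; unless something else is named they are given in free energy (harmonic, 1 atm), in the gas phase, at ωB97M-V/def2-TZVP//B3LYP-D3(BJ)/def2-SVP. For this step the calculation gives a barrier in free energy (harmonic, 1 atm) above the minimum at the reactant end of the path at ωB97M-V/def2-TZVP//B3LYP-D3(BJ)/def2-SVP in the gas phase that comes to 28.9 kcal/mol. The blind forecast of 27.0 kcal/mol for the barrier in free energy (harmonic, 1 atm) above the minimum at the reactant end of the path at ωB97M-V/def2-TZVP//B3LYP-D3(BJ)/def2-SVP in the gas phase was 1.9 kcal/mol too low, which counts as a hit. The overall balance of the step is a -41.9 kcal/mol reaction energy in free energy (harmonic, 1 atm) between the minima at the two ends of the path at ωB97M-V/def2-TZVP//B3LYP-D3(BJ)/def2-SVP in the gas phase.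

The geometry of the saddle point comes next, a structure with a single imaginary frequency of 266i cm-1. The bond to the departing nitrogen starts from C7-N2 at 1.31 Å at the reactant end of the path and stands as C7-N2 at 2.23 Å at the transition state. The forecast of 1.92 Å for C7-N2 was 0.31 Å too short. The new contact appears in the optimised structure as C8-C7 at 2.21 Å. The forecast of 2.15 Å for C8-C7 was 0.06 Å too short, which counts as a hit. The path closes with C8-C7 at 1.51 Å at the product end of the path. The bond that C8 leaves runs from C8-C4 at 1.52 Å at the reactant end of the path to C8-C4 at 1.60 Å at the transition state.

The motion at the saddle point can be divided among these bonds. Of the stretching of the three forming and breaking bonds in the imaginary mode, C7-N2 makes up 72%. In the same mode, of the stretching of the three forming and breaking bonds in the imaginary mode, C8-C7 makes up 24%. For the remaining bond, of the stretching of the three forming and breaking bonds in the imaginary mode, C8-C4 makes up 4%.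

A second measure of the bonds needs a definition: the charges are IAO charges and the bond orders are of Wiberg's kind, in the IAO basis, at B3LYP-D3(BJ)/def2-SVP. The saddle point has C7-N2 with a bond order of 0.19 at the transition state, C8-C7 with a bond order of 0.19 and C8-C4 with a bond order of 0.80. Beside these, the computed structure has C4-C7 with a bond order of 1.37 and N2-N6 with a bond order of 2.96. Charges complete the account of the departing group, with 0.26 e on N2 at the reactant end of the path against 0.04 e on N2 at the transition state. The carbon it parts from has -0.29 e on C7 at the reactant end of the path against -0.22 e on C7 at the transition state.

What remains is the look of the transition state as a whole. The path runs in one stage. C7-N2 has covered 86% of the way to its product bond order at the transition state. For the migrating carbon, C8-C7 has covered 18% of the way to its product bond order, and C8-C4 has covered 18% of the way to its product bond order. Along the path C8-C7 lags behind C7-N2, and along the path C7-N2 changes before C8-C4. The three forming and breaking bonds have made 41% of their change in bond order on average at the transition state, with a synchronicity of 0.45 at the transition state. The blind forecast that the transition state would be central holds: the saddle point is central.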